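I start with the forecaster's first sight of the structures: `Clc1ccccc1[C:1]#[N+:3][O-:9].CC(=O)[C:8]#[CH:5]>>CC(=O)[c:8]1[c:1](-c2ccccc2Cl)[n:3][o:9][cH:5]1`. I name what is on the page before anything else. As drawn, from left to right, this step is a 1,3-dipolar cycloaddition of a nitrile oxide to an alkyne. Partner A is `[O-:9][N+:3]#[C:1]c1ccccc1Cl`, which bears C1, N3 and O9, and partner B is `[CH:5]#[C:8]C(C)=O`, which bears C5 and C8. I read partner A now. A benzene ring carries a chlorine on the carbon next to the point of attachment. C1 sits on that ring and is triply bonded to N3. N3 bears a formal plus charge and O9 a formal minus charge. I read partner B next. It is a terminal alkyne: C5 carries the hydrogen and C8 carries the acetyl group. Now the right side of the arrow. C1, N3, O9, C5 and C8 make up a five-membered ring. The aryl group stays on C1, and the acetyl group stays on C8. Two bonds form, C1-C8 and O9-C5. That much I can read off the drawing, and I commit to it.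

Now the forecaster's reasoning. The forecaster reasoned that nitrile oxides should be reactive dipoles. It reasoned that the acetyl group would lower the empty orbital of the alkyne and speed the step. It judged that the chlorophenyl group would have a small effect on the barrier. The forecaster concluded that a single value for the barrier could be named. Then the geometry. The forecaster expected C1-C8 to be the shorter of the two forming bonds. It reasoned that the dipole carbon would be the electrophilic end, facing C8, which it mistook for the alkyne carbon activated by the acetyl group; that group in fact activates the far carbon, C5, towards nucleophiles. On the forecaster's reasoning, O9-C5 should be the longer one. The forecaster reasoned that a strongly exothermic step should have an early transition state. It expected both forming bonds to be still long there.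

I write those down and add none of my own. Time to open the calculation. I fix the ground for every energy: unless something else is named, an energy here is an electronic energy at ωB97M-V/def2-TZVP on geometries from B3LYP-D3(BJ)/def2-SVP in the gas phase and a barrier is counted from the separated molecules. How high is the climb? On the geometries optimised at B3LYP-D3(BJ)/def2-SVP, the saddle point's and those of the minima on both sides, the barrier in electronic energy above the separated molecules in the gas phase comes to 5.6 kcal/mol at B3LYP-D3(BJ)/def2-SVP, 13.4 kcal/mol at B3LYP/6-31G(d), 4.5 kcal/mol at B3LYP-D3(BJ)/6-31G(d), 8.6 kcal/mol at B3LYP-D3(BJ)/def2-TZVP and 9.5 kcal/mol at ωB97M-V/def2-TZVP. The blind forecast of 10.0 kcal/mol for the barrier in electronic energy above the separated molecules at ωB97M-V/def2-TZVP//B3LYP-D3(BJ)/def2-SVP in the gas phase turned out 0.5 kcal/mol too high, which counts as a hit. What does the whole step release? The calculation arrives at a reaction energy of -87.0 kcal/mol at ωB97M-V/def2-TZVP//B3LYP-D3(BJ)/def2-SVP in the gas phase, in electronic energy, between the separate, relaxed molecules of the two sides.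

Next I go to the saddle point itself. I take the carbon-carbon contact. The optimised structure has a C1-C8 distance of 2.27 Å at the transition state. The forecast of 2.20 Å for C1-C8 turned out 0.07 Å too short, which counts as a hit. Then the carbon-oxygen contact. The same structure has an O9-C5 distance of 2.15 Å. The forecast of 2.45 Å for O9-C5 turned out 0.30 Å too long. The guess that C1-C8 would be the shorter of the two forming bonds does not hold.

What does reaching that geometry cost each partner? The electronic distortion energy of partner B at B3LYP-D3(BJ)/def2-SVP in the gas phase, 5.5 kcal/mol, is smaller than that of partner A, 18.1 kcal/mol. Against that cost stands an electronic interaction energy of -18.1 kcal/mol between the two distorted partners at the transition state at B3LYP-D3(BJ)/def2-SVP in the gas phase. Which pairing of occupied and empty orbitals lies closer? The gap from the HOMO of partner B to the LUMO of partner A at B3LYP-D3(BJ)/def2-SVP, 5.7 eV, is larger than the gap from the HOMO of partner A to the LUMO of partner B at B3LYP-D3(BJ)/def2-SVP, 4.8 eV.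

I need a definition before I go on. By bond order is meant the Wiberg bond order in the IAO basis, by charge the IAO charge, at B3LYP-D3(BJ)/def2-SVP. Which way does charge move between the partners? Partner A has given up 0.06 e of charge at the transition state, and partner B has taken up 0.06 e of charge at the transition state.

Does the path stop anywhere on the way to the ring? The path runs in one stage. I want the end point for scale. The ring in the product has a C1-C8 distance of 1.44 Å at the product end of the path and an O9-C5 distance of 1.33 Å. Back at the saddle point, the two new bonds carry a C1-C8 bond order of 0.23 at the transition state and an O9-C5 bond order of 0.27. C1-C8 has covered 19% of the way to its product bond order, and O9-C5 has covered 22% of the way to its product bond order. At the transition state, O9-C5 and C1-C8 are about equally far along, with a synchronicity of 0.94 at the transition state. On average the two forming bonds stand at 20% of their change in bond order at the transition state. The blind forecast that the transition state would be early holds: the saddle point is early.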